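Which groups sit on or next to the reacting atoms? In `Br[C:7]#[N+:1][O-:9]` a bromine atom sits on C7, and a triple bond joins C7 to N1. N1 carries the formal positive charge and bears O9, which carries the formal negative charge. In `CN(C)[C:4]#[N:6]` a dimethylamino group sits on C4: its nitrogen is bonded directly to that carbon and carries two methyl groups. A triple bond joins C4 to N6. O9 and N6 are terminal atoms, each bonded to one neighbour. None of the reacting atoms carries a hydrogen.

What do the two molecules become? The reaction as drawn is `Br[C:7]#[N+:1][O-:9].CN(C)[C:4]#[N:6]>>CN(C)[c:4]1[o:9][n:1][c:7](Br)[n:6]1`. The step drawn here, read from left to right, is a 1,3-dipolar cycloaddition of a nitrile oxide to a nitrile.

Which new bonds join the two molecules? Two bonds form, both between the molecules. C7-N6 forms from the bromine-bearing carbon of the nitrile oxide to the terminal nitrogen of the nitrile. O9-C4 forms from the oxygen of the nitrile oxide to the carbon that bears the dimethylamino group. No atom leaves either molecule.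

What becomes of the bonds already present? With the product written in localised bonds, C7-N1 drops to a double bond, and N6-C4 drops to a double bond. N1-O9 is drawn as a single bond on both sides. The product carries no formal charges.

Where do the groups stand in the product? The ring runs from C4 to O9, on to N1, C7 and N6, and back to C4. The bromine atom remains on C7, which stands between N1 and N6. The dimethylamino group remains on C4, which stands between O9 and N6.

What shape do the reacting atoms take along the path? At the saddle point, C7, N1, O9, C4 and N6 form a ring of five atoms.

A bond's progress is the share made of its change in Wiberg bond order from end to end of the path; the energies, electronic, in the gas phase, at B3LYP-D3(BJ)/def2-SVP, count from the complex of the two partners. 16.1 kcal/mol up to the saddle point, -61.9 kcal/mol from end to end of the path. The saddle point has C7-N6 at 1.98 Å (bond order 0.35) and O9-C4 at 2.49 Å (bond order 0.13).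

The 66 steps of its class, computed alike, have a median of 21% for how far the two forming bonds have come at the saddle point, and eight of ten lie between 19% and 23%; here it is 20% on the mean: this step lies at the lower edge of that span, within a point of its end. Up to a reaction energy of -52.6 kcal/mol, their median, these steps make up the more downhill half, with saddle points at a median of 20%; the other half at 22%: in this class the bonds have come less far at the saddle points of the more downhill steps; this step is of the more downhill half. Its class beside two others computed alike, in the order of their median reaction energies; each gives that median and the median of how far the bonds have come at the saddle points: this step's own class, 66 steps: -52.6 kcal/mol, 21%; 176 steps of the kind a 6 pi electrocyclic ring closure: -22.7 kcal/mol, 40%; 92 steps of the kind an uncatalysed transfer of two hydrogens from an alcohol to an imine: +4.0 kcal/mol, 51%. A next step of this step's class has 2 points to allow for around the class's median: eight of ten or more of its steps keep within that; less far the more downhill that next step is.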